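How high is the barrier when a hydride passes from iron to a ketone carbon? The drawing gives the step: `CC[C:1](c1c(C(F)(F)F)[n+]([O-])c2cc(F)c(F)cc2[n+]1[O-])=[O:8].[FeH2:4]<-1<-2(<-[C-:6]#[O+])<-[P](C)(C)CC[NH:9]1CC[P:2]2(C)C>>CC[C@H:1](c1c(C(F)(F)F)[n+]([O-])c2cc(F)c(F)cc2[n+]1[O-])[O-:8].[FeH+:4]<-1<-2(<-[NH:9](CC[P]2(C)C)CC[P:2]1(C)C)<-[C-:6]#[O+]`. What happens here is the shift of a hydride from a pincer complex of iron to a carbonyl group, as far as the ion pair. The drawn start holds an iron complex and a ketone. The neural network potential OrbMol v2 produced the energies and coordinates. In the starting complex Fe4 carries carbon monoxide and an amine pincer with two dimethylphosphino arms. Both hydrides, H4a and H4b, sit on Fe4, which is also bonded to C6, P2 and N9, and N9 carries H9. Ethylene bridges join N9 to each phosphorus. C1 is bonded to O8, an ethyl group and a ring carbon of a quinoxaline bearing N-oxide groups, a trifluoromethyl group and fluorines. In the end form, C1 carries the former H4a, O8 bears a negative charge, and Fe4 bears a positive charge and keeps H4b. In the drawing C1-H4a forms, and Fe4-H4a breaks. At the start the two drawn molecules make up a single complex. The complex was taken as a singlet throughout.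

The forecaster had the structures, the type of step, the method and a remark on the start, but no number. The forecaster reasoned that the mutually weakening hydrides, the electron-rich phosphine arms and the amine outweighed the single carbon monoxide, leaving H4a very hydridic. C1 was judged unusually electrophilic, as the N-oxide groups, the trifluoromethyl group and the ring fluorines pulled density away and could stabilise the alkoxide forming on O8. H9 was taken to polarise the carbonyl and to anchor the alkoxide afterwards without transferring. The main cost was placed in separating charge in the gas phase, and the forecaster thought that Coulomb attraction and the hydrogen bond between the nearby ions would recover much of it. The remaining hydride was also thought to stabilise the five-coordinate cation. The forecaster judged that such a favourable step pointed to a low barrier, a downhill energy change and an early saddle point, with the bond between C1 and H4a still long and the Fe4-H4a bond stretched only a little.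

OrbMol v2 aims to copy ωB97M-V/def2-TZVPD, and a small network trained at that level on like steps corrected its electronic energies. Zero-point energy is not part of the electronic energies, while a hydrogen moves in this step. Gas-phase electronic energy is meant, measured from the starting form. The calculation yields a saddle point 14.0 kcal/mol above the start. The barrier is counted from a single conformer and arrangement of the partners, and a lower one may exist. For the barrier the forecast stood at 6.0 kcal/mol, 8.0 kcal/mol too low. Counted from the start, the final form is 6.6 kcal/mol higher, and the profile gives a barrier that comes to 7.4 kcal/mol for the way back. On the end minus the start the forecaster offered -11.0 kcal/mol, which is 17.6 kcal/mol too low. C1-H4a is 1.68 Å at the saddle point, and the guess of 1.80 Å for C1-H4a at the saddle turned out 0.12 Å too long. Fe4-H4a is 1.64 Å in the transition structure, and the forecast of 1.63 Å for Fe4-H4a at the transition state came out 0.01 Å too short. O8···H9 is 2.27 Å at the transition state, and at the transition state N9-H9 comes to 1.02 Å. O8-C1 is 1.23 Å at the transition state. At the transition state Fe4-H4b comes to 1.55 Å, and Fe4-C6 stands at 1.76 Å in the transition state. Fe4-P2 stands at 2.19 Å at the transition state, and Fe4-N9 is 2.07 Å at the saddle. No bond lengths are given for the start and the end, as too few were checked. The step ends at an ion pair, in which O8 is held by H9 on N9. At the end H4a still bridges to Fe4, though no bond is drawn. The remaining steps of the cycle were not computed.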